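A: We stand at the reactant end of the path, with the intact five-membered ring of `CN1C(=O)C(=O)C(Cl)=C1Br`. The step as drawn runs `C[N:4]1[C:2](=[O:8])[C:5](=O)[C:6](Cl)=[C:3]1Br>>C/[N:4]=[C:3](\Br)[C:6](Cl)=[C:5]=O.[C-:2]#[O+:8]`.

B: Walk me round the ring.

A: N4 carries the methyl group and is bonded to C2 and C3. C2 bears O8 as a carbonyl oxygen and is joined to C5, a second carbonyl carbon. C5 is joined to C6, which carries chlorine, and C6 is double-bonded to C3, which carries bromine.

B: And the other side of the arrow?

A: Two species: the open chain `C/N=C(\Br)C(Cl)=C=O`, and `[C-:2]#[O+:8]`, made up of C2 and O8.

B: Give the step its name.

A: The step drawn here, read from left to right, is a loss of carbon monoxide from a pyrrole-2,3-dione to an imidoylketene.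

B: Which bonds have to go?

A: Two bonds break, N4-C2 and C2-C5. Those two cuts free C2 from the ring, with O8 still on it.

B: What becomes of the remaining ring atoms?

A: They stay connected as a chain that runs N4, C3, C6, C5. In the drawing, N4-C3 rises to a double bond, C5-C6 rises to a double bond and C6-C3 drops to a single bond. C2-O8 rises to a triple bond. The methyl group stays on N4, the chlorine on C6 and the bromine on C3.

B: Conventions, then, and we can walk the path.

A: The level is B3LYP-D3(BJ)/def2-SVP in the gas phase, the energies are given in electronic energy and a barrier is counted from the minimum at the reactant end of the path, unless something else is named. Bond orders are Wiberg bond orders in the IAO basis. Along the path the bonds change in one stage.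

B: Take N4-C2 and C2-C5 on the way up. What lengths and bond orders do they have?

A: In the calculation, 26% of the way along the stretch of the path in which the bonds change, the electronic energy at B3LYP-D3(BJ)/def2-SVP in the gas phase lies 31.0 kcal/mol above the minimum at the reactant end of the path; N4-C2 measures 1.78 Å (bond order 0.64), C2-C5 measures 1.84 Å (0.66).

B: Where does the transition state lie?

A: 58% of the stretch of the path in which the bonds change lies before the transition state. Judged by how far the bond changes have come at the transition state, 75% on average (under 40% early, over 60% late), the transition state is late; the per cent of the stretch says where it lies on the way, which is another measure.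

B: How high is it?

A: The calculation finds a barrier of 43.3 kcal/mol in electronic energy above the minimum at the reactant end of the path at B3LYP-D3(BJ)/def2-SVP in the gas phase. Beside it stands a barrier of 42.5 kcal/mol in electronic energy above the minimum at the reactant end of the path at ωB97M-V/def2-TZVP//B3LYP-D3(BJ)/def2-SVP in the gas phase.

B: And what lengths do N4-C2 and C2-C5 have at the close of the stretch?

A: 98% of the way along the stretch of the path in which the bonds change, the electronic energy at B3LYP-D3(BJ)/def2-SVP in the gas phase lies 39.3 kcal/mol above the minimum at the reactant end of the path; N4-C2 measures 2.52 Å (bond order 0.09), C2-C5 measures 2.72 Å (0.04). At 98% of that stretch the path is not yet at its end: the energy there lies 5.9 kcal/mol above the minimum at the product end of the path. The calculation gives a 33.4 kcal/mol reaction energy in electronic energy between the minima at the two ends of the path at B3LYP-D3(BJ)/def2-SVP in the gas phase.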